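`c1ccc([C:2]([CH:5]=[C:1]=[O:8])=[O:3])cc1.CCC[CH:4]=[O:7]`

A phenyl ring sits on C2 and a propyl chain on C4 in `c1ccc([C:2]([CH:5]=[C:1]=[O:8])=[O:3])cc1.CCC[CH:4]=[O:7]>>CCC[C@H:4]1[O:3][C:2](c2ccccc2)=[CH:5][C:1](=[O:8])[O:7]1`. The step drawn here, read from left to right, is a [4+2] cycloaddition of an alpha-oxoketene with a carbonyl compound to a 1,3-dioxin-4-one. The molecule `[O:8]=[C:1]=[CH:5][C:2](=[O:3])c1ccccc1` is a ketene that carries a benzoyl group: O8, C1 and C5 make up the ketene unit, with a double bond on each side of C1, and C5 bears one hydrogen and links to the carbonyl carbon C2. C2 holds the carbonyl oxygen O3 and the phenyl ring, and the four atoms O3, C2, C5 and C1 form the open chain across which the aldehyde adds. The molecule `CCC[CH:4]=[O:7]` is butanal, an aldehyde whose carbonyl carbon C4 bears one hydrogen and the propyl chain and whose carbonyl oxygen is O7. Two bonds form between the molecules: O3-C4 joins the benzoyl oxygen to the aldehyde carbon, and C1-O7 joins the ketene carbon to the aldehyde oxygen. Four drawn bonds change order. O3-C2 drops to a single bond, C5-C1 drops to a single bond and C4-O7 drops to a single bond, while C2-C5 rises to a double bond. O8 is drawn as a carbonyl oxygen on C1 in both structures. The product holds a new six-membered ring of O3, C4, O7, C1, C5 and C2. In it C4 bears two ring oxygens, the propyl chain and its hydrogen and is a stereocentre as drawn, C1 bears O8 and the ring oxygen O7, and C2 keeps the phenyl ring. Gas phase, electronic energies, barriers from the complex of the two partners; the geometries come from B3LYP-D3(BJ)/def2-SVP. At B3LYP-D3(BJ)/def2-SVP the saddle point lies 2.2 kcal/mol below the separated molecules and above the complex to which they first bind, 7.9 kcal/mol below them: the barriers here count from that complex. The depth of the complex is no sharp number here: in a double-zeta basis close partners borrow each other's basis functions, and that lowers both the complex and the transition state by a few kcal/mol against the separated molecules. 5.7 kcal/mol at B3LYP-D3(BJ)/def2-SVP, 7.6 kcal/mol at B3LYP-D3(BJ)/def2-TZVP: this step's barrier moves by +1.9 kcal/mol between the two. Its class, 248 steps computed alike, has a median of +1.7 kcal/mol for that change, with eight of ten from +0.8 kcal/mol to +2.4 kcal/mol: this step lies inside that span. A next step of this class computed alike: its barrier at B3LYP-D3(BJ)/def2-SVP plus the class's median, give or take 0.9 kcal/mol, is what to expect at B3LYP-D3(BJ)/def2-TZVP: it held in eight of ten or more of these steps. For this step the sum is 7.4 kcal/mol and the barrier at B3LYP-D3(BJ)/def2-TZVP 7.6 kcal/mol: 0.2 kcal/mol apart, within the allowance; with nothing added the two barriers lie 1.9 kcal/mol apart; this step is one of the 248 steps counted.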